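`COc1cccc(/[N:3]=[CH:6]/[CH:5]=[C:1](C)[CH3:9])c1>>COc1cccc([NH:3]/[CH:6]=[CH:5]\[C:1](C)=[CH2:9])c1`

`C[C:1]([CH3:9])=[CH:5]/[CH:6]=[N:3]/C1CC1>>C[C:1](=[CH2:9])/[CH:5]=[CH:6]\[NH:3]C1CC1`

One class holds both reactions shown: taken from left to right as drawn, either one is a [1,5] sigmatropic shift of hydrogen from a methyl group, cis to the imine carbon and facing the lone pair of nitrogen, to the nitrogen of a 1-azadiene, giving a dienamine.

One thing differs between the two drawings: the group on N3, a 3-methoxyphenyl group in the 3-methoxyphenyl member and a cyclopropyl group in the cyclopropyl member. The left-hand side of each reaction is an imine whose carbon C6 is joined through C5 to C1. C1 bears two methyl groups, and one of them is C9, with H9 on it. The right-hand side of each reaction is a dienamine, in which N3 bears the former H9 and C9 is a methylene end on C1. In both members the right-hand side has a new bond, H9-N3, and H9-C9 is gone. C9-C1 rises to a double bond, and C5-C6 rises to a double bond. C1-C5 drops to a single bond, and C6-N3 drops to a single bond. The changed group sits directly on N3 on both sides of each reaction, which places it on an atom whose bonds change. In both members it is attached through a ring carbon. That ring has six atoms in the 3-methoxyphenyl member, with one ring carbon between the attachment point and the carbon bearing the methoxy group, and three atoms in the cyclopropyl member.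

The same structures, those optimised in the gas phase, are used in both media; the reaction energies compared are electronic ones, from the single level B3LYP-D3(BJ)/def2-SVP; either member's reaction energy is a difference between the reactant and the product, each at its lowest located minimum: right-hand side less left-hand side; lower means more negative or less positive, and a lower member is named only where the two differ by more than 1.0 kcal/mol.

For the reaction energy in the gas phase the calculation returns 1.0 kcal/mol for the 3-methoxyphenyl member and 6.0 kcal/mol for the cyclopropyl member: a difference of 5.0 kcal/mol, and the 3-methoxyphenyl member lies lower.

The 3-methoxyphenyl member's reaction energy in a conductor-like polarizable continuum model of toluene amounts to 0.6 kcal/mol, the cyclopropyl member's to 6.3 kcal/mol; the 3-methoxyphenyl member's reaction energy is the lower of the two, by 5.7 kcal/mol.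

On paper, the cyclopropyl member's reaction forwards and the 3-methoxyphenyl member's backwards add up to an exchange, whose energy is the cyclopropyl member's reaction energy less the 3-methoxyphenyl member's.

As the medium changes, the 3-methoxyphenyl member's reaction energy shifts by -0.4 kcal/mol, the cyclopropyl member's by +0.3 kcal/mol; the difference reads +5.0 kcal/mol in the gas phase and +5.7 kcal/mol in the conductor-like model of toluene and so changes by 0.7 kcal/mol.

For 146 counted pairs from 120 reactions of the class, one reaction energy shifts by 0.4 kcal/mol and a pair's difference by 0.5 kcal/mol (median sizes); in eight pairs out of ten the difference changes by 0.9 kcal/mol at most; for the 95 pairs that can be ranked in the gas phase, the ranking in the conductor-like model of toluene is the same in 87, reversed in none and too close to call in 8; the pairs counted for the class include this pair.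

In the case of one more pair from this class, the difference in the gas phase is kept as the estimate in the conductor-like model of toluene, with 0.9 kcal/mol either way covering eight cases out of ten; in 87 of the 95 ranked pairs the lower member stays the same; here the difference is no steadier than a single reaction energy, whose median shift is 0.4 kcal/mol against 0.5 kcal/mol; agreement between the two settings is counted; the accuracy of the continuum model is a separate matter.

For this pair the rule is off by 0.7 kcal/mol, a miss within the 0.9 kcal/mol that covers eight pairs in ten; the 3-methoxyphenyl member stays the lower member, in the gas phase and in the conductor-like model of toluene.

How often such an estimate holds was counted on some computed cases of the class; for further cases it may hold less often.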